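A: Take the left side of `N[C:1](=O)[N:6](O)[CH2:9]O>>O/[N:6]=[CH:9]/O.N[CH:1]=O`. C1 carries an amino group and a carbonyl oxygen, N6 carries a hydroxyl group, and C9 carries a second hydroxyl group and H9.

B: So N6 is bonded to both the carbonyl carbon C1 and C9. Which bonds have to change?

A: Reading the two sides, C1-H9 forms, C9-H9 breaks and N6-C1 breaks, while C9-N6 rises to a double bond. The fragments are `O/C=N/O` and `N[CH:1]=O`. The amino group and the carbonyl oxygen stay on C1, and each hydroxyl group stays on its own atom.

B: And what do the reacting atoms do at the saddle point?

A: There C1, N6, C9 and H9 form a ring of four atoms. The saddle point and the minima on both sides were optimised at B3LYP-D3(BJ)/def2-SVP in the gas phase.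

B: Every other level is then a single point on those geometries. What is open is how high the barrier stands at each level, what separates the two ends of the path, and how large each shift is.

A: Energies are given in electronic energy at B3LYP-D3(BJ)/def2-SVP in the gas phase, unless something else is named, and a barrier is counted from the minimum at the reactant end of the path. For the step as drawn, the calculation gives a barrier of 73.0 kcal/mol in electronic energy above the minimum at the reactant end of the path at B3LYP-D3(BJ)/def2-SVP in the gas phase.

B: Same basis set, another functional?

A: That single point yields a barrier of 73.4 kcal/mol in electronic energy above the minimum at the reactant end of the path at B3LYP/def2-SVP//B3LYP-D3(BJ)/def2-SVP in the gas phase.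

B: And with another functional and another basis set?

A: That single point yields a barrier of 74.5 kcal/mol in electronic energy above the minimum at the reactant end of the path at ωB97M-V/def2-TZVP//B3LYP-D3(BJ)/def2-SVP in the gas phase.

B: Now the two ends of the path. What lies between them at each level?

A: The optimised minima have a reaction energy in electronic energy between the minima at the two ends of the path at B3LYP-D3(BJ)/def2-SVP in the gas phase that comes to -1.7 kcal/mol. The first single point returns a reaction energy in electronic energy between the minima at the two ends of the path at B3LYP/def2-SVP//B3LYP-D3(BJ)/def2-SVP in the gas phase that comes to -3.4 kcal/mol. The second returns a reaction energy in electronic energy between the minima at the two ends of the path at ωB97M-V/def2-TZVP//B3LYP-D3(BJ)/def2-SVP in the gas phase that comes to 2.3 kcal/mol.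

B: Back to the barrier, then, and in the same order of levels. How large is the shift against the level of the geometry?

A: For this saddle point, in electronic energy in the gas phase, the change from B3LYP-D3(BJ)/def2-SVP to B3LYP/def2-SVP//B3LYP-D3(BJ)/def2-SVP moves the barrier, counted from the minimum at the reactant end of the path, by 0.4 kcal/mol, which counts as about the same.

B: And for the remaining level?

A: For the same saddle point, in electronic energy in the gas phase, the change from B3LYP-D3(BJ)/def2-SVP to ωB97M-V/def2-TZVP//B3LYP-D3(BJ)/def2-SVP raises the barrier, counted from the minimum at the reactant end of the path, by 1.6 kcal/mol.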